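`C[N+:8](C)([CH2:2][CH3:3])[CH-:6][c:9]1c(F)c(F)c(F)c(F)c1F`

Notes to self, structures alone for now. N8 is a quaternary nitrogen with a formal positive charge, and it carries an ethyl group through C2, whose methyl end C3 holds H3 among its three hydrogens. Two methyl groups also sit on N8. Next to N8 stands C6, a carbon with a formal negative charge and one hydrogen of its own. C6 bears, through C9, a benzene ring with fluorine on each of the other five ring carbons.

The step as drawn: `C[N+:8](C)([CH2:2][CH3:3])[CH-:6][c:9]1c(F)c(F)c(F)c(F)c1F>>[CH2:3]=[CH2:2].C[N:8](C)[CH2:6][c:9]1c(F)c(F)c(F)c(F)c1F`.

As drawn, from left to right, this step is an alpha',beta elimination of a free ammonium ylide over five centres, the ylide carbon taking the beta hydrogen, giving an alkene and a tertiary amine.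

The left side is one molecule, the ylide `[CH3:3][CH2:2][N+:8](C)(C)[CH-:6][c:9]1c(F)c(F)c(F)c(F)c1F`, neutral overall, its two formal charges on neighbouring atoms. The right side holds two molecules: ethene, `[CH2:3]=[CH2:2]`, made of C2 and C3, and the tertiary amine `C[N:8](C)[CH2:6][c:9]1c(F)c(F)c(F)c(F)c1F`, which contains N8, C6 and the fluorinated ring. In that amine C6 carries two hydrogens, one of them the former H3, and N8 is a neutral nitrogen. Both formal charges are gone on the product side. Counting from N8, C2 is the alpha carbon of the ethyl group, C3 its beta carbon, and C6 the alpha' carbon on the ylide side. One bond is new: H3-C6. Two bonds break: H3-C3 and C2-N8. C3-C2 rises to a double bond.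

Both reaction energies are taken between the separate, relaxed molecules of the two sides, the reactant side's energy being taken off the product side's; throughout this class one molecule becomes two; a single level serves throughout, B3LYP-D3(BJ)/def2-SVP in the gas phase, for geometries and harmonic frequencies too; free energies are for ideal gases at 298.15 K, each species at 1 atm. In electronic energy the reaction energy is -21.7 kcal/mol, in free energy -36.3 kcal/mol: this step's correction comes to -14.6 kcal/mol. -11.8 kcal/mol is the entropy term by itself: splitting one molecule into two trades vibration for translation and rotation; beside the entropy term stands -2.8 kcal/mol of zero-point energy and thermal enthalpy. Whatever the class, over 8,144 computed steps in which one molecule becomes two, the largest with 24 non-hydrogen atoms, the median correction is -15.1 kcal/mol, four in five from -17.1 kcal/mol to -13.3 kcal/mol; so a step of no known class is estimated by its electronic reaction energy less 15.1 kcal/mol, with 2.0 kcal/mol as the margin. That margin comes from the steps counted, most of which lose a small molecule, and does not hold for every class: many steps that split a molecule take off about 18 kcal/mol. -14.8 kcal/mol is the median correction of 34 counted steps of this one class; four in five of them lie from -15.4 kcal/mol to -14.6 kcal/mol; the step told here stands at the upper end of that range. With the class known, take 14.8 kcal/mol off a further step's electronic reaction energy to get the one in free energy, with a margin of 0.6 kcal/mol, that range's farthest reach from its median; what the margin covers is the correction's spread, not the error of a reaction energy. For this step the count of molecules alone leads to -36.8 kcal/mol, the calculation to -36.3 kcal/mol: a gap of 0.5 kcal/mol, inside the count's margin of 2.0 kcal/mol. With the class known, -21.7 kcal/mol less 14.8 kcal/mol comes to -36.5 kcal/mol, which leaves 0.2 kcal/mol to the computed -36.3 kcal/mol, inside the class's margin of 0.6 kcal/mol; here the class's rule comes nearer.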